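`O=C[C:3]1=[CH:1][C@H:2]([SiH3:4])[CH:8]=[CH:9]1`

Start with two bonds, please: Si4-C8 has to be made and Si4-C2 has to be broken in the reaction `O=C[C:3]1=[CH:1][C@H:2]([SiH3:4])[CH:8]=[CH:9]1>>O=C[C:3]1=[CH:9][C@@H:8]([SiH3:4])[CH:2]=[CH:1]1`.

What can you read off the labels? The ring is five-membered, and going round it you meet C1, C2, C8, C9 and C3. C3 carries the aldehyde group, on both sides of the arrow, and its two ring neighbours are C1 and C9. On the left, the silyl group stands on C2, which also carries one hydrogen, and the two ring double bonds are C3-C1 and C8-C9. On the right, the silyl group stands on C8, which also carries one hydrogen. C2 and C8 are neighbours in the ring, and each is drawn as a stereocentre on the side where it holds silicon.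

Does anything else in the ring have to change? Yes, and you can see it by comparing the two drawings. C2-C1 rises to a double bond, and C9-C3 rises to a double bond. C3-C1 drops to a single bond, and C8-C9 drops to a single bond. So one bond forms, one bond breaks and four change their order.

As drawn, from left to right, this step is a [1,5]-sigmatropic shift of a silyl group around a cyclopentadiene ring.

What do you want to know about this step? Where along the path does the transition state lie? How high is it? Where on the path has each of the two bonds to silicon changed halfway? And what does the energy look like beyond the transition state?

We need two conventions for the numbers. The level is B3LYP-D3(BJ)/def2-SVP in the gas phase and the energies are given in electronic energy, unless something else is named; a barrier is counted from the minimum at the reactant end of the path. Also, by bond order is meant the Wiberg bond order in the IAO basis.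

Now walk along the path with me. Keep your eye on the silicon atom and its two distances, one to C8 and one to C2, and read each distance together with the bond order given beside it. Here is the place to look at them.

50% into the stretch of the path in which the bonds change, the electronic energy at B3LYP-D3(BJ)/def2-SVP in the gas phase stands at 14.2 kcal/mol above the minimum at the reactant end of the path; Si4-C8 is 2.17 Å long (bond order 0.40), Si4-C2 is 2.16 Å long (0.43).

How high is the climb? It comes out as a 14.2 kcal/mol barrier in electronic energy above the minimum at the reactant end of the path at B3LYP-D3(BJ)/def2-SVP in the gas phase. Beside it stands a 12.7 kcal/mol barrier in electronic energy above the minimum at the reactant end of the path at ωB97M-V/def2-TZVP//B3LYP-D3(BJ)/def2-SVP in the gas phase.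

Where does the transition state lie? The transition state comes at 51% of the stretch of the path in which the bonds change. Judged by how far the bond changes have come, the transition state is central. And what does the profile look like as a whole? In the calculation, the path has a single stage.

Where is each of the two bonds to silicon halfway? Si4-C8 is half changed at 51% of the stretch of the path in which the bonds change, and Si4-C2 is half changed at 51% of that stretch.

Now go on along the path to one more place, and look at the same two distances from Si4.

97% into the stretch of the path in which the bonds change, the electronic energy at B3LYP-D3(BJ)/def2-SVP in the gas phase stands at 3.6 kcal/mol above the minimum at the reactant end of the path; Si4-C8 is 1.95 Å long (bond order 0.74), Si4-C2 is 2.57 Å long (0.08). The point at 97% of that stretch is not the path's end: its energy stands 2.2 kcal/mol above the minimum at the product end of the path. For this shift the calculation gives a reaction energy of 1.4 kcal/mol in electronic energy between the minima at the two ends of the path at B3LYP-D3(BJ)/def2-SVP in the gas phase.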